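Reading this as a synthetic chemist, I start with what sits on and next to the reacting carbons: `C[C:5]1=[CH:1][CH2:10][CH2:4][CH:2]=[C:11]1c1ccoc1.[CH2:9]=[CH2:8]>>C[c:5]1[cH:1][cH:10][cH:4][cH:2][c:11]1-c1ccoc1.[CH3:9][CH3:8]`. As drawn, from left to right, this step is a transfer of two hydrogens from a dihydroarene to an alkene, drawn as one step. The ring on the left is a six-membered carbon ring with double bonds C5-C1 and C2-C11. C10 and C4 are its two ring methylene carbons, bonded to each other; each carries two hydrogens and no other group, with H10 the one that moves from C10 and H4 the one that moves from C4. The other ring neighbour of C10 is C1 and that of C4 is C2, and each of these is a double-bond carbon with one hydrogen. Next along the ring, C5 carries a methyl group and C11 a furan ring, attached through a carbon that is not bonded to the furan oxygen. The second reactant is ethene, whose methylene ends C9 and C8 each bear two hydrogens. The product side has two molecules. One is a benzene ring built from those six carbons, with the methyl group and the furan ring on neighbouring atoms C5 and C11, and with one hydrogen each on C10 and C4. The other is ethane. H10 passes from C10 to C9 and H4 passes from C4 to C8, which makes H10-C9 and H4-C8 the new bonds and leaves H10-C10 and C4-H4 broken. C9-C8 drops to a single bond. Reaction energies are differences between the separate, relaxed molecules of the two sides; all energies are electronic energies in the gas phase; the geometries come from B3LYP-D3(BJ)/def2-SVP and stay the same at both levels. At M06-2X/def2-TZVP this step's reaction energy is -40.6 kcal/mol; at ωB97M-V/def2-TZVP it is -39.3 kcal/mol: a shift of +1.3 kcal/mol. Within the class, over 50 counted steps, the shift has a median of +0.6 kcal/mol, eight of ten from +0.4 kcal/mol to +0.9 kcal/mol; this step is among those counted and lies over that span. With a further step of this class in hand, add 0.6 kcal/mol to its reaction energy at M06-2X/def2-TZVP to estimate the one at ωB97M-V/def2-TZVP; 0.3 kcal/mol is the margin, as far as that span reaches from the median; it is the shift's spread that the margin measures: how near either level comes to the true value is another matter. Worked on this step, -40.6 kcal/mol plus 0.6 kcal/mol makes -40.0 kcal/mol, against -39.3 kcal/mol at ωB97M-V/def2-TZVP; the two values lie 0.7 kcal/mol apart, outside the margin; taken over unchanged, the value at M06-2X/def2-TZVP would lie 1.3 kcal/mol from the one at ωB97M-V/def2-TZVP.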